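What do the two sides of this step look like, and which bonds change between which atoms?

Start with the drawing and the groups at its reacting atoms: `CC(=O)OC[C:7]#[C:1][CH2:4][O:9][S:6]C(C)C>>CC(=O)OC[C:7](=[C:1]=[CH2:4])[S@@:6](C(C)C)=[O:9]`.

The step drawn here, read from left to right, is a [2,3]-sigmatropic rearrangement of a propargylic sulfenate to an allenyl sulfoxide.

On the left, C7 and C1 are the two carbons of the triple bond. C7 carries an acetoxymethyl group, a methylene carbon that links it to the oxygen of an acetate ester. C1 carries the methylene carbon C4, and C4 is bonded to O9. O9 is bonded to S6, a sulfur with only two neighbours: O9 on one side and an isopropyl group on the other.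

On the right stands an allene, with C4 as its methylene end, C1 in the centre and C7 at the far end. C7 bears the acetoxymethyl group and S6. S6 now has three neighbours, C7, O9 and the isopropyl group, and the drawing gives one definite configuration at this sulfur.

The bond C7-S6 is new on the product side, and C4-O9 is gone. C1-C4 rises to a double bond. O9-S6 rises to a double bond. C7-C1 drops to a double bond. At the transition state, C7, C1, C4, O9 and S6 form a ring of five atoms.

Reaction energies are differences between the reactant and the product, each at its lowest located minimum; the comparison is of electronic energies in the gas phase; both levels are run on one set of geometries, from B3LYP-D3(BJ)/def2-SVP.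

This step's reaction energy reads -1.2 kcal/mol at M06-2X/def2-TZVP and -3.4 kcal/mol at ωB97M-V/def2-TZVP: the reaction energy shifts by -2.2 kcal/mol.

Within the class, over 138 counted steps, the same change of level shifts the reaction energy by -2.6 kcal/mol in the median, by -3.4 kcal/mol to -1.9 kcal/mol in eight of ten; this step, one of those counted, lies inside that span.

On a further step of the class, take 2.6 kcal/mol off the value at M06-2X/def2-TZVP, and the result estimates that step's reaction energy at ωB97M-V/def2-TZVP; 0.8 kcal/mol is the margin, as far as that span reaches from the median; the margin tells how well the one level can stand in for the other in this class, not how accurate either is.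

Worked on this step, -1.2 kcal/mol less 2.6 kcal/mol makes -3.8 kcal/mol; the value computed at ωB97M-V/def2-TZVP is -3.4 kcal/mol, a gap of 0.4 kcal/mol, inside the margin; the rule aside, 2.2 kcal/mol separates the value at M06-2X/def2-TZVP from the value at ωB97M-V/def2-TZVP.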